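At the reactant end of the path, before any bond has started to change, two separate molecules are present, each with its drawn bonds intact. The step as drawn is `C[S:2]c1ccc(Cl)cc1.C1CC1[C:8](=[O:4])[O:9][OH:7]>>C[S@@:2](c1ccc(Cl)cc1)=[O:7].C1CC1[C:8]([OH:4])=[O:9]`. On the left stands the sulfide `C[S:2]c1ccc(Cl)cc1`, in which S2 carries two groups: a methyl group and a chlorophenyl group with the chlorine atom para to sulfur. Its partner is the peracid `[O:4]=[C:8]([O:9][OH:7])C1CC1`. In this molecule a chain of atoms runs from C8 through O9 and O7 to H7, and C8 also holds the doubly bonded O4 and a cyclopropyl group. On the right stand the sulfoxide `C[S@](=O)c1ccc(Cl)cc1` and the carboxylic acid `O=C(O)C1CC1`. The step drawn here, read from left to right, is an oxidation of a sulfide or thiophene at sulfur by a peracid.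

Reading the two sides atom by atom gives the changes. On the left, S2 has no bond to oxygen; on the right, it carries O7. S2-O7 forms. O7 starts out bonded to O9 and to H7, and neither of these bonds remains on the right: O7-O9 breaks, and O7-H7 breaks. O7 thus passes from the peracid to S2. H7 stays on the peracid fragment, but on another oxygen atom: H7-O4 forms, so O4, the doubly bonded oxygen of the peracid, becomes the hydroxyl oxygen of the carboxylic acid. Two bonds therefore form and two break in the same step. The carboxyl carbon stays bonded to both of its oxygen atoms, while the bond orders as drawn trade places: C8-O4 drops to a single bond, and O9-C8 rises to a double bond. The groups at the reacting atoms stay as drawn on both sides. S2 keeps its methyl group and its chlorophenyl group and ends with O7 as a third neighbour, and C8 keeps its cyclopropyl group. The path followed down from the saddle point joins these two ends.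

Energies are electronic, at B3LYP-D3(BJ)/def2-SVP in the gas phase, counted from the complex of the two partners; how far a bond has come means the share made of its change in Wiberg bond order between the path's two ends. 17.6 kcal/mol up to the saddle point, -36.9 kcal/mol from end to end of the path. At the saddle point S2-O7 measures 2.13 Å (bond order 0.46), H7-O4 measures 1.65 Å (bond order 0.14), O7-H7 measures 1.01 Å (bond order 0.72) and O7-O9 measures 1.85 Å (bond order 0.49). On the mean the four forming and breaking bonds have come 28% of their way at the saddle point; the 74 steps of its class computed alike show a median of 26%, eight of ten between 22% and 32%: this step lies inside that span. Cut in two at their median reaction energy, -41.7 kcal/mol, these steps part so: the more downhill half has its saddle points at a median of 24%, the other half at 28%: in this class the bonds have come less far at the saddle points of the more downhill steps; this step is of the less downhill half. Taken class by class, 116 classes computed alike: the classes' saddle points lie at a median of 27% in the third with the most downhill median reaction energies (-107.7 kcal/mol to -31.9 kcal/mol), 40% in the middle third, 51% in the third at the uphill end (-6.0 kcal/mol to +37.8 kcal/mol); this step's class, at -41.7 kcal/mol, belongs to the first third; for related steps textbooks know this direction, the more downhill the earlier the saddle point, as the Hammond postulate. A next step of this step's class has 6 points to allow for around the class's median: eight of ten or more of its steps keep within that; less far the more downhill that next step is. A basis as small as def2-SVP describes oxidised sulfur poorly. This step's reaction energy is better taken from ωB97M-V/def2-TZVP, which on the same geometries gives -47.7 kcal/mol. At ωB97M-V/def2-TZVP the median reaction energy for this step's class would be about -52 kcal/mol in place of -41.7 kcal/mol.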